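`CS(=O)(=O)[N:3]=[N+:6]=[N-:2].C[Se][CH:8]=[CH2:7]`

Five atoms make up the ring in which the bonds change: N3, N6 and N2 of the azide, with C8 and C7 of the alkene. The reaction as drawn is `CS(=O)(=O)[N:3]=[N+:6]=[N-:2].C[Se][CH:8]=[CH2:7]>>C[Se][C@@H:8]1[N:2]=[N:6][N:3](S(C)(=O)=O)[CH2:7]1`. As drawn, from left to right, this step is a 1,3-dipolar cycloaddition of an azide to an alkene.

A sceptic checks that drawing atom by atom. N3 carries the methylsulfonyl group, C8 carries the methylselanyl group, and C7 is a methylene end. Neither group moves: sulfur stays on N3 and selenium stays on C8. The azide is drawn with a formal plus charge on N6 and a formal minus charge on N2, while the drawn product carries no formal charges. In that product N3 is bonded to C7 and N2 is bonded to C8, so a ring closes through N6, with three nitrogens and two carbons in it. Two bonds form, N3-C7 and N2-C8. C7-C8 drops to a single bond, and N3-N6 drops to a single bond. The drawing keeps a double bond between N6 and N2. C8 is a stereocentre in the drawn product.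

A drawing carries structure and nothing more, and energies need terms of their own. The setting, unless another is named: electronic energy, B3LYP-D3(BJ)/def2-SVP, the gas phase, with a barrier measured from the complex of the two partners. The charges are IAO charges and the bond orders are of Wiberg's kind, in the IAO basis.

Take N3 and C7, then N2 and C8: how many ångström lie between each pair at the opening of the stretch, and at what energy? 3% of the way along the stretch of the path in which the bonds change, the electronic energy at B3LYP-D3(BJ)/def2-SVP in the gas phase lies 11.8 kcal/mol above the complex of the two partners; N3-C7 measures 2.49 Å (bond order 0.06), N2-C8 measures 2.59 Å (0.06).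

Where does the transition state lie? The transition state lies at 42% of the stretch of the path in which the bonds change.

How high is it? The calculation puts the summit at a 21.4 kcal/mol barrier above the complex of the two partners, in electronic energy at B3LYP-D3(BJ)/def2-SVP in the gas phase. Beside it stands a 25.9 kcal/mol barrier above the complex of the two partners, in electronic energy at ωB97M-V/def2-TZVP//B3LYP-D3(BJ)/def2-SVP in the gas phase.

How far have N3-C7 and N2-C8 changed at that transition state? At the transition state the two forming bonds stand, on average, at 35% of their change in bond order; under 40% counts as early and over 60% as late, so it is early; the per cent of the stretch measures something else, the place on the way. The path runs in one stage.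

At the closing edge of the stretch, how long are N3-C7 and N2-C8, and where does the energy stand? 100% of the way along the stretch of the path in which the bonds change, the electronic energy at B3LYP-D3(BJ)/def2-SVP in the gas phase lies 12.2 kcal/mol below the complex of the two partners; N3-C7 measures 1.54 Å (bond order 0.93), N2-C8 measures 1.57 Å (0.94).

The path goes on beyond the point at 100% of that stretch: the energy there is still 7.2 kcal/mol above the minimum at the product end of the path. The calculation gives a reaction energy that comes to -19.4 kcal/mol between the minima at the two ends of the path, in electronic energy at B3LYP-D3(BJ)/def2-SVP in the gas phase.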